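Start with what the forecaster could see and what it could not. It had the drawn structures, the bonds that change, the level and the medium; it had no number from the calculation, no length, no energy and no bond order. The step as drawn is `ClC(Cl)(Cl)[C:2]([O:5][C@H:8](c1ccoc1)[CH:1]=[CH2:6])=[NH:4]>>ClC(Cl)(Cl)[C:2](=[O:5])[NH:4][CH2:6]/[CH:1]=[CH:8]/c1ccoc1`. As drawn, from left to right, this step is a [3,3]-sigmatropic rearrangement of an allylic imidate to an amide (the Overman type).

Read the drawing from the left. C2 carries the trichloromethyl group, is double-bonded to N4 and is single-bonded to O5. O5 is bonded to C8, which bears a hydrogen and the furan ring. C8 is joined to C1, and C1 is double-bonded to the terminal carbon C6. On the product side, C2 carries O5 as a carbonyl oxygen and N4 as an amide nitrogen, and N4 is now bonded to C6. The N4-C6 bond forms and the O5-C8 bond breaks in the same step. C2-O5 rises to a double bond and N4-C2 drops to a single bond. C8-C1 rises to a double bond and C1-C6 drops to a single bond. The reacting atoms O5, C2, N4, C6, C1 and C8 make up a ring of six.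

From the structures alone, the forecaster reasoned that the trichloromethyl group would leave C2 short of electrons and, mistakenly, that it would make N4 a better nucleophile toward C6, when in fact this electron-withdrawing group makes N4 a poorer one. It expected the furan ring on C8 to matter most for the transition state. As O5-C8 stretched, positive charge should build on C8 and spread into the ring. The new C8-C1 double bond should also come into conjugation with that ring. The forecaster concluded that both effects would bring the barrier below that of an allylic imidate without the ring. That would give a transition state with O5-C8 already long and N4-C6 comparatively short. Breaking and making should each stand near the middle of their change, so the transition state should sit central on the path.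

What does the calculation make of the geometry? At the transition state the six reacting atoms form a ring in the chair form. Take the breaking bond. The calculation has an O5-C8 distance of 1.45 Å at the reactant end of the path and an O5-C8 distance of 2.03 Å at the transition state. The forecast of 2.40 Å for O5-C8 is 0.37 Å longer than the calculated value. Take the forming bond next. The optimised structures have an N4-C6 distance of 1.45 Å at the product end of the path and an N4-C6 distance of 2.41 Å at the transition state. The forecast of 2.05 Å for N4-C6 is 0.36 Å shorter than the calculated value.

How far has each bond come at that point? By bond order is meant the Wiberg bond order in the IAO basis, by charge the IAO charge, at B3LYP-D3(BJ)/def2-SVP. The computed structure shows N4-C6 with a bond order of 0.19 at the transition state and O5-C8 with a bond order of 0.33. N4-C6 has covered 19% of the way to its product bond order, and O5-C8 has covered 62% of the way to its product bond order. N4-C6 is thus less far along than the forecaster guessed when it put each bond near the middle of its change. On the side of C2 the structure has C2-O5 with a bond order of 1.37 and N4-C2 with a bond order of 1.62. On the side of C1 it has C8-C1 with a bond order of 1.29 and C1-C6 with a bond order of 1.64. The two forming and breaking bonds have made 41% of their change in bond order on average, with a synchronicity of 0.47 at the transition state. The blind forecast that the transition state would be central holds: this is a central transition state. O5-C8 is further along than N4-C6 at the transition state. Along the path the bonds change in one stage.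

That leaves the energy. Here the level is PBE0-D3(BJ)/def2-TZVP//B3LYP-D3(BJ)/def2-SVP in the gas phase, energies are told in free energy (low modes after Grimme, 1 atm) and a barrier is measured from the minimum at the reactant end of the path, save where something else is named. For the step as a whole the calculation gives a reaction energy of -23.9 kcal/mol in free energy (low modes after Grimme, 1 atm) between the minima at the two ends of the path at PBE0-D3(BJ)/def2-TZVP//B3LYP-D3(BJ)/def2-SVP in the gas phase. The path has to cross a barrier of 26.0 kcal/mol in free energy (low modes after Grimme, 1 atm) above the minimum at the reactant end of the path at PBE0-D3(BJ)/def2-TZVP//B3LYP-D3(BJ)/def2-SVP in the gas phase. The blind forecast of 27.0 kcal/mol for the barrier in free energy (low modes after Grimme, 1 atm) above the minimum at the reactant end of the path at PBE0-D3(BJ)/def2-TZVP//B3LYP-D3(BJ)/def2-SVP in the gas phase lies 1.0 kcal/mol over the calculated value and counts as a hit.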